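A: What happens in `C/[N+:4]([O-:5])=[N:6]/C(F)(F)F.CO[C:7]#[CH:3]>>CO[C:7]1=[CH:3][O:5][N:4](C)[N:6]1C(F)(F)F`, and how high is the barrier on the way?

B: Start with the bonds. Two have to form, N6-C7 and O5-C3. No bond breaks outright, yet two change as drawn: N6-N4 drops to a single bond and C7-C3 drops to a double bond. N4-O5 is drawn as a single bond on both sides.

Now read each partner. In `C/[N+:4]([O-:5])=[N:6]/C(F)(F)F` the three atoms O5, N4 and N6 stand in a row. N4 is the atom in the middle: it carries a methyl group and a formal positive charge, it holds O5, which bears a formal negative charge, and it is double-bonded to N6. N6 carries the trifluoromethyl group. So the row has two open ends, O5 and N6.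

In `[CH:3]#[C:7]OC` the triple bond joins C7 and C3. C7 carries the methoxy group through its oxygen, and C3 carries a hydrogen. That gives two carbons to receive the two ends of the row. The product as drawn says which end goes where: N6 is bonded to the methoxy-bearing carbon C7, and O5 is bonded to the hydrogen-bearing carbon C3.

Walk round `CO[C:7]1=[CH:3][O:5][N:4](C)[N:6]1C(F)(F)F`: C7, C3, O5, N4, N6 and back to C7 make a ring of five atoms. The methyl group stays on N4 and the trifluoromethyl group on N6. Both formal charges are gone in this drawing, and the one remaining multiple bond is C7-C3, inside the ring.

This is one step through one saddle point, where the reacting atoms form a ring of five atoms. How high that saddle point lies is the calculation's to say.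

Each number in a solvent rests on single points at the gas-phase geometries, in electronic energy at B3LYP-D3(BJ)/def2-SVP, and is set against the gas phase; the barrier is counted from the complex of the two partners; up to 0.5 kcal/mol counts as about the same. For this step the calculation gives a barrier of 25.2 kcal/mol in the gas phase. In the conductor-like model acetonitrile raises the barrier by 1.6 kcal/mol and toluene raises it by 0.9 kcal/mol. In SMD acetonitrile raises the barrier by 1.2 kcal/mol and toluene raises it by 0.3 kcal/mol: the second counts as about the same as in the gas phase. For toluene SMD leaves the barrier 0.6 kcal/mol below the conductor-like model's, the larger of the two gaps between the models. The charges are IAO charges. The labelled atoms are O5, N4 and N6 of the row and C7 and C3 of the triple bond; at them N6-C7 and O5-C3 form, N6-N4 drops to a single bond and C7-C3 drops to a double bond, while N4-O5 is drawn as a single bond on both sides. At the transition state the labelled atoms bear 0.40 e less charge, signs aside, than at the reactant end of the path. In every 100 steps computed alike whose labelled atoms bear over 0.10 e less charge, signs aside, at the transition state, acetonitrile in the conductor-like model lowers the barrier in 31, raises it in 34 and leaves it about the same in 35: this step belongs to the 34 with the higher barrier; in SMD acetonitrile raises this step's barrier.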